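`C[S@@:2](=[O:1])[CH:5]1CC(CC#N)(CC#N)[CH2:9]1`

One bond has to be made and two have to be broken: H9-O1 forms, H9-C9 breaks and C5-S2 breaks. The reaction as drawn is `C[S@@:2](=[O:1])[CH:5]1CC(CC#N)(CC#N)[CH2:9]1>>C[S:2][OH:1].N#CCC1(CC#N)C[CH:5]=[CH:9]1`. The step drawn here, read from left to right, is a sulfoxide syn elimination.

The reactant has a ring of four carbon atoms. C5 carries the sulfur atom S2, which bears a methyl group and the oxygen atom O1. C9, the ring neighbour of C5, carries H9, and the other ring neighbour of C9 holds two cyanomethyl groups. H9 has to pass from C9 to O1, and S2 leaves the ring with O1 and the methyl group. The ring keeps its four carbon atoms, C9-C5 rises to a double bond, and S2-O1 drops to a single bond.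

The geometries come from one level: the saddle point and the minima on both sides were optimised at B3LYP-D3(BJ)/def2-SVP in the gas phase, and every other level here is a single point on those geometries. How high is the barrier of this step? How far does the number differ at each of the other levels? And what reaction energy belongs to each level? Unless something else is named, an energy here is an electronic energy at B3LYP-D3(BJ)/def2-SVP in the gas phase and a barrier is counted from the reactant at its lowest located minimum.

The first of the other levels is B3LYP/6-31G(d), which has another basis set. Set against B3LYP-D3(BJ)/def2-SVP, B3LYP/6-31G(d)//B3LYP-D3(BJ)/def2-SVP raises the barrier, counted from the reactant at its lowest located minimum, by 2.8 kcal/mol (this shift includes the effect of dropping the dispersion correction); both barriers are in electronic energy in the gas phase. The second of the other levels has the basis set of the geometry's own level, and the term that separates the two is the dispersion term. At B3LYP-D3(BJ)/def2-SVP, in electronic energy, the D3(BJ) dispersion term raises the barrier, counted from the reactant at its lowest located minimum, by 1.4 kcal/mol. The third, B3LYP-D3(BJ)/def2-TZVP, retains the dispersion term and takes a different basis set. Set against B3LYP-D3(BJ)/def2-SVP, B3LYP-D3(BJ)/def2-TZVP//B3LYP-D3(BJ)/def2-SVP raises the barrier, counted from the reactant at its lowest located minimum, by 7.4 kcal/mol; both barriers are in electronic energy in the gas phase. The fourth, PBE0-D3(BJ)/def2-SVP, retains the basis set and exchanges the functional. Set against B3LYP-D3(BJ)/def2-SVP, PBE0-D3(BJ)/def2-SVP//B3LYP-D3(BJ)/def2-SVP raises the barrier, counted from the reactant at its lowest located minimum, by 1.3 kcal/mol; both barriers are in electronic energy in the gas phase. The fifth of the other levels differs from the geometry's own level in both functional and basis set. Set against B3LYP-D3(BJ)/def2-SVP, ωB97M-V/def2-TZVP//B3LYP-D3(BJ)/def2-SVP raises the barrier, counted from the reactant at its lowest located minimum, by 11.6 kcal/mol; both barriers are in electronic energy in the gas phase.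

The barriers themselves come next, in the same order of levels. Level after level on the same structures (the saddle point and the minima on both sides, from B3LYP-D3(BJ)/def2-SVP), the barrier in electronic energy above the reactant at its lowest located minimum in the gas phase reads 29.4 kcal/mol at B3LYP-D3(BJ)/def2-SVP, 32.2 kcal/mol at B3LYP/6-31G(d), 28.0 kcal/mol at B3LYP/def2-SVP, 36.8 kcal/mol at B3LYP-D3(BJ)/def2-TZVP, 30.7 kcal/mol at PBE0-D3(BJ)/def2-SVP and 41.0 kcal/mol at ωB97M-V/def2-TZVP.

The other end of the path is the pair of products, `CSO` and `N#CCC1(CC#N)C=CC1`, each relaxed on its own. Between the two sides of the step the calculation places a reaction energy of 22.4 kcal/mol between the separate, relaxed molecules of the two sides, in electronic energy at B3LYP-D3(BJ)/def2-SVP in the gas phase. The first of the single points gives a reaction energy of 17.5 kcal/mol between the separate, relaxed molecules of the two sides, in electronic energy at B3LYP/6-31G(d)//B3LYP-D3(BJ)/def2-SVP in the gas phase. The second gives a reaction energy of 14.0 kcal/mol between the separate, relaxed molecules of the two sides, in electronic energy at B3LYP/def2-SVP//B3LYP-D3(BJ)/def2-SVP in the gas phase. Next in the row stands a reaction energy of 27.3 kcal/mol between the separate, relaxed molecules of the two sides, in electronic energy at B3LYP-D3(BJ)/def2-TZVP//B3LYP-D3(BJ)/def2-SVP in the gas phase. The fourth level has a reaction energy of 26.1 kcal/mol between the separate, relaxed molecules of the two sides, in electronic energy at PBE0-D3(BJ)/def2-SVP//B3LYP-D3(BJ)/def2-SVP in the gas phase. The row closes with a reaction energy of 27.6 kcal/mol between the separate, relaxed molecules of the two sides, in electronic energy at ωB97M-V/def2-TZVP//B3LYP-D3(BJ)/def2-SVP in the gas phase.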